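Student: In `CSC(=S)OCCOC(C)=O`, what happens along the path when it falls apart into `CSC(=O)S` and `C=COC(C)=O`, and how high is the barrier?

Tutor: Let us start with the drawing, `CS[C:9](=[S:7])[O:4][CH2:8][CH2:2]OC(C)=O>>CS[C:9]([SH:7])=[O:4].CC(=O)O[CH:2]=[CH2:8]`. The carbon C9 carries a methylthio group, a double bond to the sulfur S7 and a single bond to the oxygen O4. O4 is joined to the methylene carbon C8, and C8 to C2. On C2 sit an acetoxy group and the hydrogen H2. Count round from H2 through C2, C8, O4 and C9 to S7 and you have the six reacting atoms, which form a ring of six at the transition state. As drawn, H2-S7 forms, while H2-C2 breaks and C8-O4 breaks. Along with that, C2-C8 rises to a double bond, O4-C9 rises to a double bond, and C9-S7 drops to a single bond.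

Before any number, here is what a forecaster who saw only the structures made of this. The forecaster pictured one cyclic transfer and therefore expected a path in a single continuous stage. It reasoned that the oxygen O4 leaves readily and that C9 would take on carbonyl character as it goes, so the carbon-oxygen bond was expected to change before the carbon-hydrogen bond. The forecaster thought that the acetoxy group on C2 would make H2 more acidic and would disfavour positive charge on C8, so that the hydrogen transfer should catch up in part. The forecaster argued that the new bond from sulfur to hydrogen is weak and the ring geometry costly, which should keep the climb from being small. It thought that the methylthio group on C9 would ease the climb a little. With the ring partly made at the top, the transition state was expected to be central.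

Now we walk the path from the reactant end. Two conventions come beforehand: barriers are counted from the minimum at the reactant end of the path; unless something else is named they are given in electronic energy, in the gas phase, at B3LYP-D3(BJ)/def2-SVP, and bond orders are Wiberg bond orders in the IAO basis and charges are IAO charges.

Look at the three bonds drawn as forming or breaking, close to the start of the stretch: 5% into the stretch of the path in which the bonds change, the electronic energy at B3LYP-D3(BJ)/def2-SVP in the gas phase stands at 19.8 kcal/mol above the minimum at the reactant end of the path; H2-S7 is 2.17 Å long (bond order 0.06), H2-C2 is 1.10 Å long (0.87), C8-O4 is 1.55 Å long (0.85).

Next, look at the same three bonds in the middle of the stretch, where the hydrogen stands between its two partners: 50% into that stretch the energy stands at 41.4 kcal/mol; H2-S7 is 1.84 Å long (bond order 0.26), H2-C2 is 1.20 Å long (0.64), C8-O4 is 1.98 Å long (0.44).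

Where is the top? The transition state lies at 56% of the stretch of the path in which the bonds change. On its position: the blind forecast that the transition state would be central holds: judged by how far the bond changes have come, the transition state is central.

What of the sequence of the two breaking bonds? C8-O4 is half changed at 49% of the stretch of the path in which the bonds change, and H2-C2 is half changed at 60% of that stretch. At the top itself, C8-O4 is further along than H2-C2 at the transition state. As for the sequence over the whole path, the blind forecast that C8-O4 would change before H2-C2 along the path has the numbers leaning in its favour: they put C8-O4 ahead, though not by enough on every measure for a firm call.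

The forecast that the path would run in one stage holds: the path has a single stage.

That leaves the barrier. The calculation finds a 42.0 kcal/mol barrier in electronic energy above the minimum at the reactant end of the path at B3LYP-D3(BJ)/def2-SVP in the gas phase. On the same geometries, the second method yields a 48.8 kcal/mol barrier in electronic energy above the minimum at the reactant end of the path at ωB97M-V/def2-TZVP//B3LYP-D3(BJ)/def2-SVP in the gas phase. The blind forecast of 33.0 kcal/mol for the barrier in electronic energy above the minimum at the reactant end of the path at B3LYP-D3(BJ)/def2-SVP in the gas phase came out 9.0 kcal/mol too low.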